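`CN(C)C(=O)[N-:6]/[N+:3](C)=[N:4]/C.C[C:9]#[CH:8]>>CN(C)C(=O)[N:6]1[N:3](C)[N:4](C)[CH:8]=[C:9]1C`

`C/[N:4]=[N+:3](\C)[N-:6]c1ccccc1F.C[C:9]#[CH:8]>>C[N:4]1[N:3](C)[N:6](c2ccccc2F)[C:9](C)=[CH:8]1`

One class holds both reactions shown: taken from left to right as drawn, either one is a 1,3-dipolar cycloaddition of an azimine to an alkyne.

The single change between the two reactions is the group on N6: a dimethylcarbamoyl group, joined through its carbonyl carbon, in the dimethylcarbamoyl member, and a 2-fluorophenyl group, joined through a ring carbon whose neighbour in the benzene ring bears the fluorine, in the 2-fluorophenyl member. The left-hand side of each member holds two separate molecules. One is the azimine, a chain of three nitrogen atoms, N6, N3 and N4, with a formal negative charge on N6, a formal positive charge on N3 and a double bond between N3 and N4; N3 and N4 each bear a methyl group. The other is propyne, whose triple bond C8-C9 has a hydrogen on C8 and a methyl group on C9. The right-hand side is one molecule, with a five-membered ring of N6, N3, N4, C8 and C9. It has two bonds that the left-hand side lacks: N4-C8 and N6-C9. N4-N3 drops to a single bond, C8-C9 is a double bond in the ring, and the formal charges on N6 and N3 are gone. On the left-hand side the changed group stands on N6, an end atom of the chain; on the right-hand side it stands on N6 as a ring atom bonded to C9 and N3.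

The four reaction energies are computed at B3LYP-D3(BJ)/def2-SVP for the gas phase; neither kind of energy has structures of its own: structures and harmonic frequencies are those of B3LYP-D3(BJ)/def2-SVP; two reaction energies within 1.0 kcal/mol of each other are too close to call; otherwise the more negative one is named as the lower; both reaction energies are defined alike: the difference between the separate, relaxed molecules of the two sides, with the left-hand side subtracted; the conditions behind a free energy are an ideal gas at 1 atm for each molecule, and 298.15 K; a product that is one molecule has less free motion than the two reactants had, and only the free energy counts that loss of entropy.

The reaction energies in electronic energy are -58.4 kcal/mol (the dimethylcarbamoyl member) and -54.0 kcal/mol (the 2-fluorophenyl member): a difference of 4.4 kcal/mol, and the dimethylcarbamoyl member lies lower.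

In free energy, -40.8 kcal/mol is computed as the reaction energy of the dimethylcarbamoyl member, -37.3 kcal/mol as that of the 2-fluorophenyl member: a difference of 3.5 kcal/mol, and the dimethylcarbamoyl member lies lower.

The difference, the 2-fluorophenyl member's reaction energy less the dimethylcarbamoyl member's, is what a formal exchange would cost or give: the 2-fluorophenyl member's reaction forwards together with the dimethylcarbamoyl member's backwards.

As the kind of energy changes, the dimethylcarbamoyl member's reaction energy shifts by +17.6 kcal/mol, the 2-fluorophenyl member's by +16.7 kcal/mol; that takes the difference from +4.4 kcal/mol to +3.5 kcal/mol: a change of 0.9 kcal/mol.

From 377 reactions of this class 570 pairs were formed and counted: the median sizes are 17.1 kcal/mol for the shift of a reaction energy and 0.7 kcal/mol for the change of a difference; in eight pairs out of ten the change stays at 1.3 kcal/mol or less; a lower member can be named in electronic energy in 447 pairs: in free energy the same member is lower in 418, the other in 1, and the call is too close in 28; this pair is part of that count.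

Looking ahead to the next pair of this class, no correction is applied: the difference in electronic energy is taken over in free energy, and eight times out of ten that misses by 1.3 kcal/mol or less; of the 447 ranked pairs the ranking survives in 418; the 0.7 kcal/mol of a difference compares with 17.1 kcal/mol for a reaction energy on its own: at least double; what is measured is the change of the kind of energy, not the error of the harmonic treatment.

The rule, applied to this pair, misses by 0.9 kcal/mol, within the 1.3 kcal/mol allowed; the dimethylcarbamoyl member stays the lower member, in electronic energy and in free energy.

How often such an estimate holds was counted on some computed cases of the class; for further cases it may hold less often.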